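`O=[C:2]1[O:11][C@@H:1]2[CH:6]=[CH:4][C@@:10]1(C(F)(F)F)[CH:7]=[C:9]2c1ccco1>>O=[C:2]=[O:11].FC(F)(F)[c:10]1[cH:4][cH:6][cH:1][c:9](-c2ccco2)[cH:7]1`

`O=[C:2]1[O:11][C@H:1]2[CH:6]=[CH:4][C@:10]1(Cl)[CH:7]=[C:9]2c1ccco1>>O=[C:2]=[O:11].Cl[c:10]1[cH:4][cH:6][cH:1][c:9](-c2ccco2)[cH:7]1`

The two reactions shown share their class: either one, taken from left to right as drawn, is a retro-Diels-Alder loss of carbon dioxide from the bicyclic adduct of a 2-pyrone and an alkyne.

The single change between the two structures is the group on C10: the trifluoromethyl member carries a trifluoromethyl group there, the chloro member a chloro group. In both members the left-hand side is one molecule, a bicyclic lactone with C10 and C1 as its bridgeheads. Three bridges join these two atoms: C2 and O11, the ester link, with C2 bearing the carbonyl oxygen; C4 and C6, joined by a double bond; and C7 and C9, joined by a double bond, with a furan ring on C9. The right-hand side is two molecules: carbon dioxide, made of C2, O11 and the carbonyl oxygen, and a benzene derivative whose ring is made of C10, C4, C6, C1, C9 and C7. Two bonds break, C10-C2 and C1-O11. O11-C2 rises to a double bond. C10-C4, C10-C7, C6-C1 and C1-C9 gain double-bond character in the new benzene ring, and C4-C6 and C7-C9, drawn double on the left-hand side, are ring bonds of that benzene ring on the right-hand side. The changed group sits on C10 on both sides, directly on an atom whose bond breaks: on a bridgehead in the left-hand molecule, on a carbon of the benzene ring in the right-hand one.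

Which member has the lower, that is the more negative, reaction energy is said only for differences above 1.0 kcal/mol; neither kind of energy has structures of its own: structures and harmonic frequencies are those of B3LYP-D3(BJ)/def2-SVP; only the kind of energy changes; level and medium stay B3LYP-D3(BJ)/def2-SVP and the gas phase; both reaction energies are defined alike: the difference between the separate, relaxed molecules of the two sides, with the left-hand side subtracted; free energy is meant at 298.15 K, with each molecule as an ideal gas at 1 atm; both reactions split one molecule into two; the entropy gained with the new free motion enters only the free energy, with a minus sign.

In electronic energy the reaction energy of the trifluoromethyl member is -49.0 kcal/mol and that of the chloro member -51.2 kcal/mol; the difference comes to 2.2 kcal/mol, and the lower value belongs to the chloro member.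

The trifluoromethyl member has a reaction energy of -63.2 kcal/mol in free energy, the chloro member one of -64.5 kcal/mol: a difference of 1.3 kcal/mol, and the chloro member lies lower.

The difference, the chloro member's reaction energy less the trifluoromethyl member's, is what a formal exchange would cost or give: the chloro member's reaction forwards together with the trifluoromethyl member's backwards.

The trifluoromethyl member's reaction energy shifts by -14.2 kcal/mol between electronic energy and free energy; the chloro member's shifts by -13.3 kcal/mol; that takes the difference from -2.2 kcal/mol to -1.3 kcal/mol: a change of 0.9 kcal/mol.

For 326 pairs from 245 reactions of the class, signs aside, the median is 13.4 kcal/mol for a reaction energy's shift and 0.4 kcal/mol for a difference's change, and 0.8 kcal/mol bounds the change in eight pairs out of ten; a lower member is named in electronic energy in 247 pairs; in free energy that member stays lower in 213, gives way in none, and the call is too close in 34; this pair is part of that count.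

On a further pair from this class, the difference in electronic energy is kept as the estimate in free energy, with 0.8 kcal/mol either way covering eight cases out of ten; the ranking is kept in 213 of 247 ranked pairs; single reaction energies are shifted at least twice as much, 13.4 kcal/mol against 0.4 kcal/mol in the median; agreement between the two settings is counted; the accuracy of the harmonic treatment is a separate matter.

In this pair the difference changes by 0.9 kcal/mol, outside the rule's 0.8 kcal/mol; and the chloro member keeps the lower reaction energy from electronic energy to free energy.

How often such an estimate holds was counted on some computed cases of the class; for further cases it may hold less often.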